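`[H]/N=C/[N+:2](C)([O-:6])[CH:1]=C`

N2 carries four substituents, a methyl group, an iminomethyl group, the oxygen O6 and the vinyl carbon C1: `[H]/N=C/[N+:2](C)([O-:6])[CH:1]=C>>[H]/N=C/[N:2](C)[O:6][CH:1]=C`. The class of this step gathers steps that start from one molecule, drawn from a public data set and recomputed at one level, in each of which, as here, a carbon-oxygen bond forms and a carbon-nitrogen bond breaks. For the class it counts which bonds change and which of them share an atom, nothing else in the molecule; no member has more than 10 non-hydrogen atoms. The reactant is one neutral molecule with two formal charges on neighbouring atoms, positive on N2 and negative on O6. O6 is bound to N2 alone. C1 bears one hydrogen and is double-bonded to a terminal methylene carbon. The iminomethyl group is joined to N2 through its carbon, which bears one hydrogen and is double-bonded to a nitrogen with a hydrogen of its own. C1 and O6 have no bond between them in the reactant; each is bonded to N2, and the three atoms make a chain with N2 in the middle. Two bonds change, and they share C1: C1-O6 forms and N2-C1 breaks. New in the product `[H]/N=C/[N:2](C)[O:6][CH:1]=C` is the C1-O6 bond, and the formal charges are gone: O6 now bears N2 and C1, N2 bears three substituents, and C1 bears O6 in the place of N2. The two barriers told here count from the minimum at the reactant end of the path; in this class one molecule passes through the saddle point; all at B3LYP-D3(BJ)/def2-SVP, geometries and harmonic frequencies too, as an ideal gas at 298.15 K and 1 atm. Three terms lead from the electronic barrier to the free energy of activation: zero-point energy, thermal enthalpy, and minus the temperature times the entropy, each as a change. In free energy the barrier of this step reads 27.6 kcal/mol, in electronic energy 29.4 kcal/mol: they differ by the correction, -1.8 kcal/mol. One molecule keeps its translation and nearly all its rotation: the entropy term alone comes to -0.2 kcal/mol. 137 of this class's steps give a median correction of -2.3 kcal/mol; their middle four fifths span -3.4 kcal/mol to -0.6 kcal/mol; the step told here lies inside that range. For a further step of the class: its electronic barrier less 2.3 kcal/mol, margin 1.7 kcal/mol: enough in at least four of five counted steps. Checked on this step itself: 27.1 kcal/mol from the rule, 27.6 kcal/mol from the calculation, a distance of 0.5 kcal/mol, inside the margin.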